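The groups on and next to the reacting atoms can be read off the reaction as drawn: `C[N-:9][N+:7]#[C:2]C(F)(F)F.C[C:1](c1c(F)c(F)c(F)c(F)c1F)=[O:3]>>C[N:9]1[N:7]=[C:2](C(F)(F)F)[O:3][C@:1]1(C)c1c(F)c(F)c(F)c(F)c1F`. As drawn, from left to right, this step is a 1,3-dipolar cycloaddition of a nitrile imine to a carbonyl group. In the nitrile imine, `C[N-:9][N+:7]#[C:2]C(F)(F)F`, a methyl group sits on N9, which carries the formal negative charge. Its neighbour N7 carries the formal positive charge and is triply bonded to C2, and C2 bears a trifluoromethyl group. The partner, `C[C:1](=[O:3])c1c(F)c(F)c(F)c(F)c1F`, is a ketone. Its carbonyl carbon C1 bears a methyl group and a pentafluorophenyl ring, with fluorine on each of the five ring carbons not attached to C1, and O3 is the carbonyl oxygen. Two bonds form: C2-O3 joins the carbon that bears the trifluoromethyl group to the carbonyl oxygen, and N9-C1 joins the methylated nitrogen to the carbonyl carbon. C2-N7 drops to a double bond, and O3-C1 drops to a single bond. The product, `C[N:9]1[N:7]=[C:2](C(F)(F)F)[O:3][C@:1]1(C)c1c(F)c(F)c(F)c(F)c1F`, holds a new ring that runs N9, N7, C2, O3, C1, and it carries neither of the formal charges on N9 and N7. C2 now bears O3 beside its trifluoromethyl group and its double bond to N7. C1 now bears O3, N9, the methyl group and the pentafluorophenyl ring, four different substituents, and the drawing gives it one configuration. Counted from the separated molecules: electronic energies, gas phase, geometries from B3LYP-D3(BJ)/def2-SVP throughout. This step's barrier reads 10.9 kcal/mol at M06-2X/def2-TZVP and 7.7 kcal/mol at ωB97M-V/def2-TZVP, a move by -3.2 kcal/mol. Computed alike, 60 steps of its class show a median move of -2.3 kcal/mol; eight of ten moves range from -3.3 kcal/mol to -1.5 kcal/mol: this step lies inside that span. In eight of ten or more of these steps the class's median, added to the barrier at M06-2X/def2-TZVP, gave the barrier at ωB97M-V/def2-TZVP to within 1.0 kcal/mol: on a next step of the class computed alike allow for that much. For this step the sum of 10.9 kcal/mol and the median is 8.6 kcal/mol; the barrier at ωB97M-V/def2-TZVP is 7.7 kcal/mol, 0.9 kcal/mol away, within the allowance; without the median the distance is 3.2 kcal/mol. The 60 steps counted include this step.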